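`CC(C)(C)[C:8]1=[CH:9]C[CH:6]=[CH:2]1.FC[CH:3]=[O:4]`

Start with what sits on the atoms that have to react. In the five-membered ring of the diene, the tert-butyl group stands on C8, right next to C9, and a ring methylene joins C9 to C6, the other end of the diene. C2, bonded to C6 and C8, bears a hydrogen. In the aldehyde, C3 carries a hydrogen, the fluoromethyl group and the oxygen O4. Drawn out, the step is `CC(C)(C)[C:8]1=[CH:9]C[CH:6]=[CH:2]1.FC[CH:3]=[O:4]>>CC(C)(C)[C:8]1=[CH:2][C@@H:6]2C[C@H:9]1[O:4][C@@H:3]2CF`.

As drawn, from left to right, this step is a hetero-Diels-Alder reaction of a diene with a heterodienophile.

Two bonds form: C6-C3 and C9-O4. The aldehyde carbon ends up on C6, and the oxygen ends up on C9, the carbon beside the tert-butyl group. C3-O4 drops to a single bond. In the ring, C6-C2 drops to a single bond, C8-C9 drops to a single bond and C2-C8 rises to a double bond. The product is `CC(C)(C)C1=C[C@@H]2C[C@H]1O[C@@H]2CF`, with the tert-butyl group still on a double-bond carbon.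

The saddle point and the minima on both sides were optimised at B3LYP-D3(BJ)/def2-SVP. At that saddle point the reacting atoms form a ring of six atoms, and its shape is endo. How high is the climb to it, how much energy comes back by the product, and how much do those numbers depend on the level used on these same structures?

Energies are given in electronic energy at B3LYP-D3(BJ)/def2-SVP in the gas phase and a barrier is counted from the separated molecules, unless something else is named. Diene and aldehyde have to get over an 11.4 kcal/mol barrier in electronic energy above the separated molecules at B3LYP-D3(BJ)/def2-SVP in the gas phase. From the two molecules to the product, the calculation has a -15.2 kcal/mol reaction energy in electronic energy between the separate, relaxed molecules of the two sides at B3LYP-D3(BJ)/def2-SVP in the gas phase.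

Next come single points on those same structures. To begin with, the basis set is swapped and nothing else. The swap brings a 10.4 kcal/mol barrier in electronic energy above the separated molecules at B3LYP-D3(BJ)/6-31G(d)//B3LYP-D3(BJ)/def2-SVP in the gas phase. Beside it stands a -16.1 kcal/mol reaction energy in electronic energy between the separate, relaxed molecules of the two sides at B3LYP-D3(BJ)/6-31G(d)//B3LYP-D3(BJ)/def2-SVP in the gas phase.

Then the original basis set returns and a second functional takes over. This single point gives a 14.0 kcal/mol barrier in electronic energy above the separated molecules at ωB97X-D/def2-SVP//B3LYP-D3(BJ)/def2-SVP in the gas phase. For the whole step there is a -20.0 kcal/mol reaction energy in electronic energy between the separate, relaxed molecules of the two sides at ωB97X-D/def2-SVP//B3LYP-D3(BJ)/def2-SVP in the gas phase. In electronic energy in the gas phase, the change from B3LYP-D3(BJ)/def2-SVP to ωB97X-D/def2-SVP//B3LYP-D3(BJ)/def2-SVP raises the barrier, counted from the separated molecules, by 2.6 kcal/mol.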